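`C/C(c1ccncc1)=[C:8]1/[CH2:3][C:4](=O)[O:7]1`

Start with what you can read off the drawing. The reactant holds a four-membered lactone ring. Going round it, C3 is a methylene group, C4 is the carbonyl carbon, O7 is the ring oxygen, and C8 is joined to both O7 and C3. C8 also carries an exocyclic double bond to a carbon that bears a methyl group and a pyridine ring. Here is the step as drawn: `C/C(c1ccncc1)=[C:8]1/[CH2:3][C:4](=O)[O:7]1>>CC(c1ccncc1)=[C:8]=[CH2:3].O=[C:4]=[O:7]`. As drawn, from left to right, this step is a loss of carbon dioxide from a 4-alkylidene beta-lactone to an allene. Two bonds break, C3-C4 and O7-C8. You can also see from the drawing that C3-C8 rises to a double bond in the allene and that C4-O7 rises to a double bond in carbon dioxide.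

What might you expect from these drawings? The forecaster expected a thermally demanding step, since it thought a path through four centres unfavourable in its orbital arrangement. It reasoned that O7-C8 should stretch first, since it mistook that bond for the weaker of the two, though by bond energy such a vinylic C-O bond is stronger than an allylic C-C bond like C3-C4. The forecaster argued, mistakenly, that positive character at C8 could spread into the alkene that bears the pyridine ring; the orbital that would empty at C8 lies at right angles to that alkene's pi system and cannot conjugate with it. Stretching C3-C4 first would put negative character on a methylene carbon, which the forecaster thought less attractive. The forecaster reasoned that the fragments would be pushed apart as carbon dioxide formed, and it expected a central transition state. The forecaster pictured a single saddle point with no intermediate, so it expected one stage.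

Now walk along the path with me. Energies are given in electronic energy at B3LYP-D3(BJ)/def2-SVP in the gas phase, unless something else is named, and a barrier is counted from the minimum at the reactant end of the path. The charges are IAO charges and the bond orders are of Wiberg's kind, in the IAO basis. Take the two ring bonds C3-C4 and O7-C8: 23% into the stretch of the path in which the bonds change, the electronic energy at B3LYP-D3(BJ)/def2-SVP in the gas phase stands at 26.7 kcal/mol above the minimum at the reactant end of the path; C3-C4 is 1.56 Å long (bond order 0.89), O7-C8 is 1.82 Å long (0.72).

Which of the two bonds moves first? The blind forecast that O7-C8 would change before C3-C4 along the path holds: along the path O7-C8 changes before C3-C4. For each bond you can place the midpoint of its change: O7-C8 reaches half of its change at 42% of the stretch of the path in which the bonds change, and C3-C4 reaches half of its change at 62% of that stretch.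

Where does the transition state lie? The transition state comes at 58% of that stretch. And which ring bond has gone further by then? O7-C8 is further along than C3-C4 at the transition state. The blind forecast that the transition state would be central does not hold: the two breaking bonds have made 61% of their change in bond order at the transition state, on average: by that measure (under 40% early, over 60% late) it is late; where it lies on the way, in per cent of the stretch, is another measure.

How high is that transition state? The calculation gives a barrier in electronic energy above the minimum at the reactant end of the path at ωB97M-V/def2-TZVP//B3LYP-D3(BJ)/def2-SVP in the gas phase that comes to 51.5 kcal/mol. Beside it stands a barrier in electronic energy above the minimum at the reactant end of the path at B3LYP-D3(BJ)/def2-SVP in the gas phase that comes to 48.1 kcal/mol. The blind forecast of 40.0 kcal/mol for the barrier in electronic energy above the minimum at the reactant end of the path at B3LYP-D3(BJ)/def2-SVP in the gas phase was 8.1 kcal/mol too low.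

How many stages does the path have? The blind forecast that the path would run in one stage holds: along the path the bonds change in one stage.

Now look once again at C3-C4 and O7-C8: 95% into the stretch of the path in which the bonds change, the electronic energy at B3LYP-D3(BJ)/def2-SVP in the gas phase stands at 26.1 kcal/mol above the minimum at the reactant end of the path; C3-C4 is 2.19 Å long (bond order 0.11), O7-C8 is 2.37 Å long (0.02). At 95% of that stretch the path is not yet at its end: the energy there lies 29.5 kcal/mol above the minimum at the product end of the path. Overall, the calculation finds a reaction energy of -3.4 kcal/mol in electronic energy between the minima at the two ends of the path at B3LYP-D3(BJ)/def2-SVP in the gas phase.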